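In `O=[C:6]1[CH2:7][CH:5]=[CH:9][C@@H:8](c2ccccn2)[O:3]1>>O=[C:6]=[O:3].c1ccc(/[CH:8]=[CH:9]\[CH:5]=[CH2:7])nc1`, the bonds that have to break are C7-C6 and C8-O3, and the bonds that have to be made all lie between atoms already joined in the reactant. As drawn, from left to right, this step is a retro-hetero-Diels-Alder loss of carbon dioxide from a 3,6-dihydro-2-pyranone to a diene. The reactant is a six-membered ring of C6, C7, C5, C9, C8 and O3, with a double bond between C5 and C9. C6 is the carbonyl carbon of a cyclic ester: it bears an exocyclic oxygen and is bonded to the ring oxygen O3 and to the methylene carbon C7. C8 is the one stereocentre; it carries one hydrogen and a pyridine ring, attached through the carbon next to the ring nitrogen. Loss of C7-C6 and C8-O3 frees C6 and O3 as carbon dioxide, in which O3-C6 rises to a double bond. In the remaining chain, C7-C5 rises to a double bond, C5-C9 drops to a single bond and C9-C8 rises to a double bond. The diene ends in a methylene group at C7 and carries the pyridine ring at C8, with that ring and C5 drawn cis across C9-C8. Each barrier stands above the reactant at its lowest located minimum; one level serves throughout, B3LYP-D3(BJ)/def2-SVP, and the energies are electronic; the geometries are those optimised in the gas phase, and a solvent model enters by single-point energies on them. In the gas phase this step's barrier is 40.1 kcal/mol; in a conductor-like polarizable continuum model of toluene it is 37.9 kcal/mol: the change of medium shifts the barrier by -2.2 kcal/mol. With 493 steps of this class counted, the shifts centre on a median of -1.2 kcal/mol, with eight of ten inside -2.2 kcal/mol to -0.4 kcal/mol; this step belongs to those counted and lies at the lower edge of that span. When a further step of the class is taken up, the class's rule gives that step's barrier in the conductor-like model of toluene as the one in the gas phase less 1.2 kcal/mol, in most cases within 1.0 kcal/mol, the span's greatest distance from the median; that margin is on the change of medium alone; with 1.0 kcal/mol of margin on 1.2 kcal/mol, eight cases of ten share the sign of the shift, while its size runs from -2.2 kcal/mol to -0.4 kcal/mol. This step's barrier by the rule is 40.1 kcal/mol less 1.2 kcal/mol, which is 38.9 kcal/mol; in the conductor-like model of toluene the calculation finds 37.9 kcal/mol; the gap, 1.0 kcal/mol, lies inside the margin; without the 1.2 kcal/mol of the rule the gap is 2.2 kcal/mol.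

How often such an estimate holds was counted on some computed cases of the class; for further cases it may hold less often.

With the geometries unchanged, a better level, ωB97M-V/def2-TZVP, gives this step a gas-phase barrier of 48.7 kcal/mol.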